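`[BH3-:1][NH3+:6].Brc1ccc(C[CH:8]=[O:3])cc1`

Boron atom B1 of ammonia borane, `[BH3-:1][NH3+:6]`, carries three hydrogens, H1 among them, and a formal negative charge. Its neighbour N6 also carries three hydrogens, H6 among them, and a formal positive charge. B1 and N6 are joined by a single bond, and each bears hydrogens as its sole substituents. The partner molecule, `Brc1ccc(C[CH:8]=[O:3])cc1`, is an aldehyde. Its carbonyl carbon C8 bears one hydrogen, the doubly bonded oxygen O3 and a methylene group. That methylene group links the carbonyl carbon to a six-membered benzene ring, and the ring carries a bromine atom para to the methylene group. The whole change is drawn as `[BH3-:1][NH3+:6].Brc1ccc(C[CH:8]=[O:3])cc1>>[BH2:1][NH2:6].Brc1ccc(C[CH2:8][OH:3])cc1`. The bonds B1-H1 and H6-N6 break. H1 goes to the carbonyl carbon, where H1-C8 forms, H6 goes to the carbonyl oxygen, where H6-O3 forms, and C8-O3 drops to a single bond. Two products result. One is aminoborane, `[BH2:1][NH2:6]`, in which B1 and N6 remain joined to each other, each keeps two hydrogens, and neither has a formal charge. The other is the primary alcohol `Brc1ccc(C[CH2:8][OH:3])cc1`. In it, C8 carries two hydrogens, the former H1 and the one it held in the aldehyde, and O3 carries the former H6 as a hydroxyl group. The methylene group stays bonded to C8, so the hydroxyl group stands at the end of a two-carbon chain. The benzene ring stays at the other end of that chain, with its bromine atom still para to the chain.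
As drawn, this reaction is a transfer of two hydrogens from an amine borane to a carbonyl group; a card of that class is counted over 43 such reactions that we have computed ourselves, each with a path that joins its two ends; all of them pair ammonia borane or an amine borane with an aliphatic aldehyde. At ωB97M-V/def2-TZVP//B3LYP-D3(BJ)/def2-SVP in the gas phase, all energies are electronic; a barrier counts from the separated molecules. On the card the middle eight tenths of the barriers run from 0.8 kcal/mol to 5.4 kcal/mol, around a median of 2.9 kcal/mol. As an estimate for a member left out, the median of the others has a mean absolute error of 1.8 kcal/mol; for 65% of the members it lies within two kcal/mol. Made without this reaction, the estimate is 3.2 kcal/mol. Computed for this reaction itself, the barrier is 0.8 kcal/mol. That lies at the lower edge of the span of the card's middle eight tenths. The estimate is 2.4 kcal/mol too high; this miss is larger than the card's mean error, 1.8 kcal/mol. At the saddle point, for H6-O3 the card's middle eight tenths run from 1.33 Å to 1.41 Å, the card's estimate is 1.38 Å, the calculated length 1.38 Å; for H1-C8 the card's middle eight tenths run from 1.36 Å to 1.42 Å, the card's estimate is 1.40 Å, the calculated length 1.37 Å; for H6-N6 the card's middle eight tenths run from 1.13 Å to 1.16 Å, the card's estimate is 1.14 Å, the calculated length 1.15 Å; for B1-H1 the card's middle eight tenths run from 1.35 Å to 1.38 Å, the card's estimate is 1.37 Å, the calculated length 1.38 Å. Judged by how far the bond changes have come, the transition state is early.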